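`CC(N)[c:5]1o[n:3][c:1](O)[cH:9]1`

Bonds to make and break, with C5, N3, C1 and C9 as the atoms to watch, in `CC(N)[c:5]1o[n:3][c:1](O)[cH:9]1>>CC(N)[C:5]12O[N:3]1[C:1](O)=[CH:9]2`. A carbon-nitrogen bond forms, an aromatic carbon-carbon bond becomes a double bond, an aromatic carbon-carbon bond becomes a single bond, an aromatic carbon-nitrogen bond becomes a single bond, an aromatic carbon-oxygen bond becomes a single bond and an aromatic nitrogen-oxygen bond becomes a single bond: this pattern the step shares with the other members of its class, steps that start from one molecule, all from two public data sets, all recomputed at one level. In the steps of one class the same bonds change and the same ones share an atom; the members have at most 10 non-hydrogen atoms.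

The reactant is one neutral molecule built on a five-membered aromatic ring: C5, an unlabelled ring oxygen, N3, C1 and C9, in that order. C5 carries the side chain, a carbon with a methyl group and an amino group on it. C1 carries a hydroxyl group and C9 a hydrogen, while N3 has just its two ring neighbours, the oxygen and C1. C5 and N3 are both bonded to that oxygen, and the new bond, C5-N3, closes across the ring between them. C5-C9 drops to a single bond, C1-C9 rises to a double bond, and C1-N3 drops to a single bond. The product is a fused bicycle: a three-membered ring of C5, N3 and the oxygen shares the new bond with a four-membered ring of C5, C9, C1 and N3. C5 now has four single bonds, N3 has three, and the C1-C9 double bond lies in the four-membered ring.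

The two barriers told here count from the minimum at the reactant end of the path; in this class one molecule passes through the saddle point; all at B3LYP-D3(BJ)/def2-SVP in the gas phase, the geometries and harmonic frequencies too. Vibrations keep half a quantum each even at absolute zero: the zero-point energy; its change on the way to the saddle point goes into the barrier. For this step the calculation gives 90.5 kcal/mol in electronic energy and 87.3 kcal/mol with zero-point energy: its correction is -3.2 kcal/mol. 32 steps of the class are counted: their median correction is -3.2 kcal/mol, and four of five run from -3.6 kcal/mol to -2.5 kcal/mol; this step's correction lies inside that range. With only the electronic barrier of a further step in hand: take off 3.2 kcal/mol, keep 0.7 kcal/mol as margin; at least four of five counted steps lay inside. Here: 90.5 kcal/mol less 3.2 kcal/mol leaves 87.3 kcal/mol, against 87.3 kcal/mol computed: 0.0 kcal/mol apart, inside the margin.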